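`C1CO[B:6]([CH2:2][CH:1]=[CH2:3])O1.FC[CH:7]=[O:5]`

The ring of six atoms in which the bonds change runs B6, C2, C1, C3, C7, O5 and back to B6, in the reaction as drawn: `C1CO[B:6]([CH2:2][CH:1]=[CH2:3])O1.FC[CH:7]=[O:5]>>FC[C@@H:7]([CH2:3][CH:1]=[CH2:2])[O:5][B:6]1OCCO1`. As drawn, from left to right, this step is an allylboration of an aldehyde. On the left stand two separate molecules. The first, `[CH2:3]=[CH:1][CH2:2][B:6]1OCCO1`, is a boron compound: the boron atom B6 belongs to a five-membered ring with two oxygens, and outside that ring it carries an allyl chain. C2 is the methylene end of that chain attached to boron, C1 is its middle carbon, and C3 is the terminal alkene carbon, double-bonded to C1. The second, `[O:5]=[CH:7]CF`, is fluoroacetaldehyde: C7 is the aldehyde carbon, O5 is its oxygen, and a fluoromethyl group stands on C7. On the right stands one molecule, `[CH2:2]=[CH:1][CH2:3][C@H:7](CF)[O:5][B:6]1OCCO1`, a borate ester of a homoallylic alcohol. Two bonds are new on that side: C3-C7, between the old terminal alkene carbon and the aldehyde carbon, and B6-O5, between boron and the aldehyde oxygen. One bond is gone: C2-B6. C3-C1 drops to a single bond and C1-C2 rises to a double bond, which leaves C2 as the new alkene end. O5-C7 drops to a single bond. B6 ends up bonded to three oxygens, and C7 is drawn as a stereocentre with one defined configuration. In this class two molecules become one; the two reaction energies told here are taken between the separate, relaxed molecules of the two sides, as the product side's energy less the reactant side's; a single level serves throughout, B3LYP-D3(BJ)/def2-SVP in the gas phase, for geometries and harmonic frequencies too. A correction of +4.6 kcal/mol leads from this step's reaction energy of -47.8 kcal/mol in electronic energy to -43.2 kcal/mol with zero-point energy. Every vibration keeps some energy even at absolute zero, its zero-point energy; where two molecules join, part of their translation and rotation turns into new vibrations, which add to the product side's zero-point energy. Taking every class together, over 22,029 computed steps in which two molecules become one, none larger than 28 non-hydrogen atoms, +4.5 kcal/mol is the median correction, and from +3.4 kcal/mol to +5.6 kcal/mol lie four in five; for a similar step of a class not counted here: add 4.5 kcal/mol to its electronic reaction energy; margin 1.1 kcal/mol. That margin comes from the classes counted, most of them cycloadditions, and holds less often outside them. In this class by itself 98 steps are counted: a median correction of +4.0 kcal/mol, with four in five from +3.3 kcal/mol to +4.6 kcal/mol; this step lies at the upper end of that range. The class's rule gives a further step's reaction energy with zero-point energy as its electronic reaction energy plus 4.0 kcal/mol, give or take 0.7 kcal/mol, as far as that range reaches from the median; it is the correction's spread that the margin measures: how accurate the reaction energy is at this level is another matter. For this step the coarser estimate is -43.3 kcal/mol, the computed value -43.2 kcal/mol: 0.1 kcal/mol away, inside the coarser rule's margin of 1.1 kcal/mol. Worked with the class's median, -47.8 kcal/mol plus 4.0 kcal/mol comes to -43.8 kcal/mol, 0.6 kcal/mol from the computed -43.2 kcal/mol, inside the class's margin of 0.7 kcal/mol; on this step the rule by the count of molecules is the closer of the two.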